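What stands on the reacting atoms? In `C=C[C:9]([CH:6]=[CH2:8])=[O:2]` the carbonyl carbon C9 carries the oxygen O2 and two vinyl groups. One of them, C6 and its methylene end C8, takes part; the other stays a spectator on C9. In `C1[CH:5]=[CH:1]1` the carbons C5 and C1 share the double bond of a three-membered ring, and both are tied to the same methylene group.

Which bonds must change to reach `C=C[C:9]1=[CH:6][CH2:8][C@@H:5]2C[C@@H:1]2[O:2]1`? C8-C5 forms and O2-C1 forms. Within the ketone, C8-C6 drops to a single bond, C6-C9 rises to a double bond and C9-O2 drops to a single bond. In the small ring C5-C1 drops to a single bond. The product has a six-membered ring with one oxygen, and it shares an edge with the three-membered ring that is kept. At the transition state the reacting atoms form a ring of six atoms, and the arrangement is endo.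

What would one expect from the drawings alone? The forecaster reasoned that the two ends of the ketone fragment are unlike. It thought the carbon end would bond more readily than the oxygen end, so the carbon-carbon bond should change before the carbon-oxygen bond. The forecaster pictured a single transition state with no intermediate, so the path should run in one stage. The forecaster judged that the transition state would be central, since it thought the carbon-carbon bond would already be substantially made there. It expected the opening of the small ring's double bond to help the barrier.

Before any number, the conventions: the level is B3LYP-D3(BJ)/def2-SVP in the gas phase and the energies are given in electronic energy, unless something else is named; a barrier is counted from the complex of the two partners. For the bonds, charges are IAO charges and bond orders are Wiberg bond orders in the IAO basis.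

Where do the two pairs of atoms stand on the way to the top? The distances to look at are those of the two new bonds: at 25% of the stretch of the path in which the bonds change the electronic energy at B3LYP-D3(BJ)/def2-SVP in the gas phase is 7.9 kcal/mol above the complex of the two partners, with C8-C5 at 2.33 Å (bond order 0.20), O2-C1 at 2.35 Å (0.13).

How high is the top, and where does it lie? The calculation finds a 9.2 kcal/mol barrier in electronic energy above the complex of the two partners at B3LYP-D3(BJ)/def2-SVP in the gas phase. On the same geometry the second method yields a 13.6 kcal/mol barrier in electronic energy above the complex of the two partners at ωB97M-V/def2-TZVP//B3LYP-D3(BJ)/def2-SVP in the gas phase. As to the height, the blind forecast of 16.0 kcal/mol for the barrier in electronic energy above the complex of the two partners at B3LYP-D3(BJ)/def2-SVP in the gas phase was 6.8 kcal/mol too high. Along the path, the transition state comes at 36% of the stretch of the path in which the bonds change. The blind forecast that the transition state would be central does not hold: judged by how far the bond changes have come, the transition state is early.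

Does one of the new bonds move ahead of the other? On the carbon side, C8-C5 reaches half of its change at 46% of the stretch of the path in which the bonds change, and on the oxygen side, O2-C1 reaches half of its change at 59% of that stretch. For the sequence, the blind forecast that C8-C5 would change before O2-C1 along the path has the numbers leaning for it: they put C8-C5 ahead, though not by enough on every measure for a firm call.

Is there a rest on the way? The forecast that the path would run in one stage holds: the path runs in one stage.

What is left to look at is the product end, where the new ring is closed: at 99% of the stretch of the path in which the bonds change the electronic energy at B3LYP-D3(BJ)/def2-SVP in the gas phase is 40.1 kcal/mol below the complex of the two partners, with C8-C5 at 1.55 Å (bond order 0.97), O2-C1 at 1.54 Å (0.88).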